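The diene `[CH2:8]=[CH:7]/[CH:3]=[CH:5]/C(F)(F)F` carries a trifluoromethyl group on C5, while its other end, C8, is an unsubstituted methylene. In the alkene `CO/[CH:1]=[CH:4]/[N+](=O)[O-]` a methoxy group sits on C1 and a nitro group on C4. The bonds C8-C1 and C5-C4 form. Within the diene C7-C3 rises to a double bond, while C8-C7, C3-C5 and the alkene's C1-C4 drop to single bonds, and the product `CO[C@H]1CC=C[C@H](C(F)(F)F)[C@@H]1[N+](=O)[O-]` contains a cyclohexene ring with the methoxy, nitro and trifluoromethyl groups on three neighbouring carbons. At the saddle point the reacting atoms make up a ring of six, in the endo arrangement.

From the structures alone, the forecaster reasoned that the two partners are electronically mismatched. The trifluoromethyl group was expected to weaken the diene's ability to give electrons to the nitroalkene. The forecaster argued that the nitro group activates the alkene, but it thought that the methoxy group feeds density back and tempers this. The coupling of the two groups across the double bond was also expected to stabilise the alkene, so that disturbing it should cost extra energy. A barrier above that of a well-matched pair was therefore expected. For the reaction energy the forecaster pictured the usual trade of two pi bonds for two sigma bonds. It reasoned that some of this gain would go with the broken coupling and with the methoxy and nitro groups placed side by side.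

Any energy needs a convention: the level is ωB97M-V/def2-TZVP//B3LYP-D3(BJ)/def2-SVP in the gas phase and the energies are given in electronic energy, unless something else is named; a barrier is counted from the separated molecules. For this saddle point the calculation gives a barrier of 24.2 kcal/mol in electronic energy above the separated molecules at ωB97M-V/def2-TZVP//B3LYP-D3(BJ)/def2-SVP in the gas phase. On the height of the step, the blind forecast of 23.0 kcal/mol for the barrier in electronic energy above the separated molecules at ωB97M-V/def2-TZVP//B3LYP-D3(BJ)/def2-SVP in the gas phase came out 1.2 kcal/mol too low, which counts as a hit. The balance between the two sides is a reaction energy of -41.5 kcal/mol in electronic energy between the separate, relaxed molecules of the two sides at ωB97M-V/def2-TZVP//B3LYP-D3(BJ)/def2-SVP in the gas phase. The blind forecast of -30.0 kcal/mol for the reaction energy in electronic energy between the separate, relaxed molecules of the two sides at ωB97M-V/def2-TZVP//B3LYP-D3(BJ)/def2-SVP in the gas phase came out 11.5 kcal/mol too high.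

The same saddle point carries other numbers once the kind of energy changes. As for vibrations at rest, going from electronic energy to electronic energy with zero-point energy at B3LYP-D3(BJ)/def2-SVP in the gas phase raises the barrier, counted from the separated molecules, by 1.5 kcal/mol. Next, going from electronic energy to enthalpy at B3LYP-D3(BJ)/def2-SVP in the gas phase moves the barrier, counted from the separated molecules, by 0.7 kcal/mol, which counts as about the same. The harmonic free energy comes out as a barrier of 40.2 kcal/mol in free energy (harmonic, 1 atm) above the separated molecules at ωB97M-V/def2-TZVP//B3LYP-D3(BJ)/def2-SVP in the gas phase. With the low modes treated separately the result is a barrier of 40.7 kcal/mol in free energy (low modes after Grimme, 1 atm) above the separated molecules at ωB97M-V/def2-TZVP//B3LYP-D3(BJ)/def2-SVP in the gas phase. The standard state of a free energy for dissolved species is a fixed concentration of one mole per litre for every species, in place of a fixed gas pressure. In that state the value is a barrier of 38.8 kcal/mol in free energy (low modes after Grimme, 1 M) above the separated molecules at ωB97M-V/def2-TZVP//B3LYP-D3(BJ)/def2-SVP in the gas phase.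

The geometries can also be kept and the level changed: the barrier in electronic energy above the separated molecules in the gas phase, always with the saddle point and the minima on both sides as optimised at B3LYP-D3(BJ)/def2-SVP, comes to 16.3 kcal/mol at B3LYP-D3(BJ)/def2-SVP, 14.4 kcal/mol at PBE0-D3(BJ)/def2-SVP, 20.2 kcal/mol at ωB97X-D/def2-SVP, 26.6 kcal/mol at ωB97X-D/def2-TZVP and 24.2 kcal/mol at ωB97M-V/def2-TZVP. Against the geometry's own level, going from B3LYP-D3(BJ)/def2-SVP to PBE0-D3(BJ)/def2-SVP//B3LYP-D3(BJ)/def2-SVP, in electronic energy in the gas phase, lowers the barrier, counted from the separated molecules, by 2.0 kcal/mol. With another functional, going from B3LYP-D3(BJ)/def2-SVP to ωB97X-D/def2-SVP//B3LYP-D3(BJ)/def2-SVP, in electronic energy in the gas phase, raises the barrier, counted from the separated molecules, by 3.9 kcal/mol. Finally, going from B3LYP-D3(BJ)/def2-SVP to ωB97X-D/def2-TZVP//B3LYP-D3(BJ)/def2-SVP, in electronic energy in the gas phase, raises the barrier, counted from the separated molecules, by 10.3 kcal/mol.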